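What the forecaster could see was the drawn reaction, `[CH-:7]=[NH2+:2].C=C=C(C)[CH3:4]>>C=C=C(C)[CH2:4][CH2:7][NH2:2]`, the list of bonds that change, and the setting of the calculation. What it could not see was any computed length, bond order or energy. The drawn structures say this much. The reactant `[CH-:7]=[NH2+:2]` has a carbon, C7, that carries a formal negative charge and is drawn with a double bond to a nitrogen, N2, of formal positive charge. The other reactant, `C=C=C(C)[CH3:4]`, is an allene with two methyl groups on one of its terminal carbons; C4 is the carbon of one methyl group and H4 one of its hydrogens. In the product `C=C=C(C)[CH2:4][CH2:7][NH2:2]` C7 sits between C4 and N2 and carries H4. Between the two pictures C4-H4 breaks, while C7-H4 forms and C4-C7 forms, and the reacting atoms C4, H4 and C7 make a ring of three atoms at the transition state.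

The forecaster reasoned that the nitrogen lone pair fills the empty orbital on C7 and that this should blunt the electrophilic character of the carbon. It expected the insertion to need a real activation for that reason. The forecaster argued that the neighbouring allene should weaken C4-H4 somewhat, and that this help would bring the barrier below what a plain alkane bond would ask. It also expected attraction between the two partners to take something off the figure. On geometry, the forecaster thought that the hydrogen would be further transferred at the saddle point than the carbon-carbon bond would be made. It therefore expected C4-H4 to be clearly stretched and C4-C7 to be long there. On the position of the transition state the forecaster judged that the energy released should argue for an early one, and that the barrier and the stretched C4-H4 should argue for a more advanced one. It concluded that the transition state would be central.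

The saddle point and the energies are the RGD1 data set's: electronic energies at B3LYP-D3/TZVP in the gas phase, each side as the set optimised it, each molecule on its own. The set assigned the saddle point to this reaction with a trained classifier and reports no path followed from it at a DFT level. Bond orders (Wiberg, IAO basis) and IAO charges are ours, at B3LYP-D3(BJ)/def2-SVP on the set's geometries.

The geometry of the three-atom ring comes before the energies. The optimised saddle point has a C4-H4 distance of 1.48 Å at the transition state. On this breaking bond, the forecast of 1.40 Å for C4-H4 came out 0.08 Å too short, which counts as a hit. The new carbon-carbon contact appears in the same structure as a C4-C7 distance of 2.47 Å. The forecast of 2.30 Å for C4-C7 came out 0.17 Å too short. The third side of the ring is given by a C7-H4 distance of 1.23 Å.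

The bond orders describe the same picture in another measure. The analysis shows C7-H4 with a bond order of 0.63, beside C4-C7 with a bond order of 0.38 and C4-H4 with a bond order of 0.31. The bond to nitrogen is described by C7-N2 with a bond order of 1.45. Expressed as shares of each bond's whole change, C4-H4 has made 67% of its change in bond order, and C4-C7 has made 39% of its change in bond order. For the bond from C7 to the hydrogen, C7-H4 has made 66% of its change in bond order.

The energies are next. The product side is characterised by a reaction energy that comes to -53.6 kcal/mol. For the back reaction the data give a reverse barrier above the product that comes to 67.9 kcal/mol. In the forward direction the saddle point stands as a 14.4 kcal/mol barrier above the separate reactants. As to that height, the blind forecast of 25.0 kcal/mol for the barrier came out 10.6 kcal/mol too high.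

What remains is where the saddle point stands between the two sides. Over the ring as a whole, the three forming and breaking bonds have made 57% of their change in bond order on average at the transition state. Regarding position: the blind forecast that the transition state would be central holds: this is a central transition state.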